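`C[C:8](=O)[O:1]/[C:2](C)=[N:6]/c1ccc(Cl)cc1`

Start with two bonds, N6-C8 and O1-C8, and find them in the drawing: `C[C:8](=O)[O:1]/[C:2](C)=[N:6]/c1ccc(Cl)cc1>>C[C:8](=O)[N:6](c1ccc(Cl)cc1)[C:2](C)=[O:1]`. The step drawn here, read from left to right, is a Mumm rearrangement.

Which of the two is made, and which is broken? N6-C8 forms, and O1-C8 breaks. What do you have on the left? The reactant `C[C:8](=O)[O:1]/[C:2](C)=[N:6]/c1ccc(Cl)cc1` is an open chain with C2 at its centre: C2 carries a methyl group, a double bond to N6 and a single bond to O1. N6 bears a phenyl ring with chlorine para to it. O1 bears an acetyl group, and C8 is the carbonyl carbon of that group, with its methyl group and its carbonyl oxygen. And what do you have on the right? The product `C[C:8](=O)[N:6](c1ccc(Cl)cc1)[C:2](C)=[O:1]` is an imide: N6 has three carbon partners, namely the ring carbon, C2 and C8, and each of C2 and C8 is a carbonyl carbon with a methyl group. What happens between C2 and its two neighbours? C2-O1 rises to a double bond, and C2-N6 drops to a single bond.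

Only the level of the energy changes: the geometries are those of B3LYP-D3(BJ)/def2-SVP; electronic energies in the gas phase are used throughout; by reaction energy is meant the difference between the reactant and the product, each at its lowest located minimum. The reaction energy of this step is -11.4 kcal/mol at B3LYP/def2-SVP, -14.0 kcal/mol at B3LYP-D3(BJ)/def2-SVP; the shift is -2.6 kcal/mol. Over 147 counted steps of this class, the median shift is -2.5 kcal/mol, with eight of ten between -3.3 kcal/mol and -1.1 kcal/mol; this step is among those counted and lies inside that span. With a further step of this class in hand, the reaction energy at B3LYP-D3(BJ)/def2-SVP is estimated as the one at B3LYP/def2-SVP less 2.5 kcal/mol, usually to within 1.4 kcal/mol, that span's farthest reach from its median; it is the shift's spread that the margin measures: how near either level comes to the true value is another matter. For this step the rule yields -11.4 kcal/mol less 2.5 kcal/mol, that is -13.9 kcal/mol, against -14.0 kcal/mol at B3LYP-D3(BJ)/def2-SVP; the difference, 0.1 kcal/mol, is inside the margin.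

How often such an estimate holds was counted on some computed cases of the class; for further cases it may hold less often.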